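Student: How close can one get to the barrier and the transition state of this ring contraction from the drawn structures alone?

Let us take one forecaster and go through it item by item. What the forecaster could see was the reaction `C[C-:8]1C[CH2:1][O:6][N:7]=[NH+:4]1>>C[C:8]1([NH:4][N:7]=[O:6])C[CH2:1]1`, the list of bonds that change, and the level and medium of the calculation. What it could not see was any energy, any length, any bond order. From the drawing anyone can read this: the reactant `C[C-:8]1C[CH2:1][O:6][N:7]=[NH+:4]1` is a six-membered ring with a formal negative charge on C8, which also carries the methyl group, and a formal positive charge on N4 next to it. C1 is a methylene group bonded to the ring oxygen O6. In the product `C[C:8]1([NH:4][N:7]=[O:6])C[CH2:1]1` the bond C8-C1 forms, which gives a three-membered carbon ring, and the bond C1-O6 breaks, which opens the old ring. The product carries no formal charges.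

The forecaster pictured an internal substitution in which C8 would attack C1 and push O6 out. It reasoned that the negative charge on C8 should be spread over the neighbouring nitrogen atoms, so that C8 would be a tempered nucleophile and the barrier would not vanish. The forecaster judged the leaving group to be excellent, in the mistaken belief that its departure should be pushed along by the nitrogen lone pairs moving toward the cationic nitrogen; as drawn, what moves there is the N4-N7 π pair, while N7-O6 becomes a double bond. It mistakenly thought that the ring should already place C8 roughly at the back of the carbon-oxygen bond, whereas the ring holds C8 to the side of that bond. Closing a three-membered ring was expected to add some cost through a pinched angle of approach. The forecaster assumed that cancelling the two formal charges should release much energy. From that it inferred that the transition state would come early, that the carbon-oxygen bond would be only moderately stretched there, and that the new carbon-carbon contact would still be long.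

Now the calculation, starting with geometry. The saddle point it locates has a single imaginary frequency of 386i cm-1, and the path runs in one stage. For the closing contact the optimised structure shows a C8-C1 distance of 2.22 Å at the transition state, against a C8-C1 distance of 1.51 Å at the product end of the path. On this distance, the blind forecast of 2.35 Å for C8-C1 at the transition state is 0.13 Å longer than the calculated value and counts as a hit. The opening bond starts with a C1-O6 distance of 1.42 Å at the reactant end of the path and reaches a C1-O6 distance of 2.18 Å at the transition state. The forecast of 1.88 Å for C1-O6 is 0.30 Å shorter than the calculated value.

How far have the two bonds come? A word on terms: by bond order is meant the Wiberg bond order in the IAO basis, by charge the IAO charge, at B3LYP-D3(BJ)/def2-SVP. At the saddle point C8-C1 stands at 42% of its change in bond order at the transition state, and C1-O6 stands at 63% of its change in bond order. The average is the next thing to ask for: the two forming and breaking bonds have made 53% of their change in bond order on average. As to where the saddle point lies on the path, the blind forecast that the transition state would be early does not hold: the saddle point is central.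

What remains is the height of the climb. The convention comes once: unless something else is named, an energy here is an electronic energy at ωB97M-V/def2-TZVP on geometries from B3LYP-D3(BJ)/def2-SVP in the gas phase, and a barrier is counted from the minimum at the reactant end of the path. Between the two ends of the path the computation finds a reaction energy in electronic energy between the minima at the two ends of the path at ωB97M-V/def2-TZVP//B3LYP-D3(BJ)/def2-SVP in the gas phase that comes to -12.6 kcal/mol. Two other functionals on the same geometries can be set beside the main one; they give a barrier of 37.3 kcal/mol in electronic energy above the minimum at the reactant end of the path at B3LYP-D3(BJ)/def2-SVP in the gas phase and a barrier of 44.2 kcal/mol in electronic energy above the minimum at the reactant end of the path at M06-2X/def2-TZVP//B3LYP-D3(BJ)/def2-SVP in the gas phase. With the main functional the climb comes out as a barrier of 42.0 kcal/mol in electronic energy above the minimum at the reactant end of the path at ωB97M-V/def2-TZVP//B3LYP-D3(BJ)/def2-SVP in the gas phase. For the barrier, then, the blind forecast of 12.0 kcal/mol for the barrier in electronic energy above the minimum at the reactant end of the path at ωB97M-V/def2-TZVP//B3LYP-D3(BJ)/def2-SVP in the gas phase lies 30.0 kcal/mol under the calculated value.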